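Let us put the step on the board and read it slowly from left to right: `CC[S@:8](=O)c1cccc(C#N)c1.C[C:6](=[O:9])[O:4][OH:5]>>CC[S@:8](=O)(c1cccc(C#N)c1)=[O:5].C[C:6]([OH:9])=[O:4]`.

On the left, S8 carries three groups: an ethyl group, an oxygen, and a benzene ring with a cyano group in the meta position. The partner is a short chain. A methyl group stands on C6, C6 has a double bond to O9 and a single bond to O4, O4 is joined to O5, and O5 carries H5.

As drawn, from left to right, this step is an oxidation of a sulfoxide to a sulfone by a peracid.

Now we lay the two sides next to each other and count what has to change. Two bonds form, S8-O5 and H5-O9, and two break, O5-H5 and O5-O4. On the right, O5 stands on S8, which now carries two oxygens, and the former H5 stands on O9. In the chain, C6-O9 drops to a single bond and O4-C6 rises to a double bond.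

The saddle point of this step and the minima on both sides were optimised at B3LYP-D3(BJ)/def2-SVP, the geometry's own level. Every other level we look at today is a single point on those geometries. That leaves three things open on our board. How high is the saddle point at the geometry's own level? What do the other two levels give for it? And how far does each of them stand from the first?

Unless something else is named, an energy here is an electronic energy at B3LYP-D3(BJ)/def2-SVP in the gas phase, and a barrier is counted from the separated molecules. The calculation finds a 6.8 kcal/mol barrier in electronic energy above the separated molecules at B3LYP-D3(BJ)/def2-SVP in the gas phase. The first single point on those geometries delivers a 21.2 kcal/mol barrier in electronic energy above the separated molecules at M06-2X/6-311+G(d,p)//B3LYP-D3(BJ)/def2-SVP in the gas phase. The second single point returns a 19.0 kcal/mol barrier in electronic energy above the separated molecules at ωB97M-V/def2-TZVP//B3LYP-D3(BJ)/def2-SVP in the gas phase.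

Now the two ends of the step, the molecules on the left against the molecules on the right. For this change we have a -51.8 kcal/mol reaction energy in electronic energy between the separate, relaxed molecules of the two sides at B3LYP-D3(BJ)/def2-SVP in the gas phase. The first single point brings a -55.2 kcal/mol reaction energy in electronic energy between the separate, relaxed molecules of the two sides at M06-2X/6-311+G(d,p)//B3LYP-D3(BJ)/def2-SVP in the gas phase. The second brings a -69.5 kcal/mol reaction energy in electronic energy between the separate, relaxed molecules of the two sides at ωB97M-V/def2-TZVP//B3LYP-D3(BJ)/def2-SVP in the gas phase.

Back to the saddle point and to our last question. Which way, and how far, does each single point stand from the barrier at the geometry's own level? Set against B3LYP-D3(BJ)/def2-SVP, M06-2X/6-311+G(d,p)//B3LYP-D3(BJ)/def2-SVP raises the barrier, counted from the separated molecules, by 14.4 kcal/mol, both in electronic energy in the gas phase. And the other single point? Set against B3LYP-D3(BJ)/def2-SVP, ωB97M-V/def2-TZVP//B3LYP-D3(BJ)/def2-SVP raises the barrier, counted from the separated molecules, by 12.2 kcal/mol, both in electronic energy in the gas phase.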